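In the diene `C/[CH:9]=[CH:3]/[CH:6]=[CH:4]/OC` a methoxy group sits directly on the end carbon C4 and a methyl group on the other end carbon C9, while the aldehyde `[O:8]=[CH:7]CF` carries a fluoromethyl group on its carbonyl carbon C7. The second diene `C/[CH:9]=[CH:3]/[CH:6]=[CH:4]/COC` carries a methoxymethyl group on C4 instead: a methylene carbon stands between C4 and the ether oxygen. Nothing else differs. The reaction `CO/[CH:4]=[CH:6]/[CH:3]=[CH:9]/C.FC[CH:7]=[O:8]>>CO[C@@H:4]1[CH:6]=[CH:3][C@H:9](C)[C@H:7](CF)[O:8]1` joins C9 to C7 and C4 to O8, and the group that varies sits on C4, an atom that gains a bond. Along the way C7-O8, C3-C9 and C4-C6 drop to single bonds and C3-C6 rises to a double bond.

From the structures one would expect the oxygen bonded to C4 to donate strongly into the diene. The forecaster reasoned that this donation should build electron density at C9 for its attack on C7. The forecaster reasoned that the same oxygen should also stabilize positive charge at C4 during the bonding to O8. The forecaster judged that the methoxymethyl group could do neither across its carbon spacer. The forecaster expected the methoxy member to have the lower barrier, and it expected a definite gap between the two.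

Unless the sentence names something else, read every energy as electronic energy at ωB97M-V/def2-TZVP on geometries from B3LYP-D3(BJ)/def2-SVP in the gas phase and every barrier as measured from the separated molecules. The blind forecast that the methoxy member would have the lower barrier holds: the barrier in electronic energy above the separated molecules at ωB97M-V/def2-TZVP//B3LYP-D3(BJ)/def2-SVP in the gas phase for the methoxy member, 15.8 kcal/mol, is lower than that for the methoxymethyl member, 20.8 kcal/mol. On the size of the gap, the blind forecast of 5.0 kcal/mol for the gap by which the methoxy member would lie below the other, both barriers taken in electronic energy above the separated molecules at ωB97M-V/def2-TZVP//B3LYP-D3(BJ)/def2-SVP in the gas phase, came out exactly right, which counts as a hit. In the calculation, the barrier in electronic energy above the separated molecules at ωB97M-V/def2-TZVP//B3LYP-D3(BJ)/def2-SVP in the gas phase of the methoxymethyl member lies 5.0 kcal/mol above that of the methoxy member.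

Now the two transition states. The varied group stands on C4. The next bond to ask about is C4-O8. C4-O8 at the transition state of the methoxy member, 2.14 Å, is longer than that bond at the transition state of the methoxymethyl member, 2.06 Å. The other forming bond is C9-C7, at the opposite end of the diene. C9-C7 at the transition state of the methoxy member, 1.99 Å, is shorter than that bond at the transition state of the methoxymethyl member, 2.03 Å. How far have the two forming bonds come? The bond orders are of Wiberg's kind, in the IAO basis, at B3LYP-D3(BJ)/def2-SVP. The mean share of their change in bond order that the two forming bonds have made at the transition state of the methoxy member, 38%, and that at the transition state of the methoxymethyl member, 41%, are about the same. Which bond is further along in the methoxy member? C9-C7 is further along than C4-O8 at the transition state of the methoxy member. How evenly do the two bonds change? The synchronicity at the transition state of the methoxy member, 0.69, is smaller than that at the transition state of the methoxymethyl member, 0.84. As for the place on the path, the transition state of the methoxy member is early, and the transition state of the methoxymethyl member is central.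

The step ends at the ring product `CO[C@@H]1C=C[C@H](C)[C@H](CF)O1` for the methoxy member and `COC[C@H]1C=C[C@@H](C)[C@@H](CF)O1` for the methoxymethyl member. The reaction energy in electronic energy between the separate, relaxed molecules of the two sides at ωB97M-V/def2-TZVP//B3LYP-D3(BJ)/def2-SVP in the gas phase for the methoxy member, -30.7 kcal/mol, is lower than that for the methoxymethyl member, -29.0 kcal/mol. For the level of the geometries themselves, the barrier in electronic energy above the separated molecules at B3LYP-D3(BJ)/def2-SVP in the gas phase for the methoxy member, 10.2 kcal/mol, is lower than that for the methoxymethyl member, 14.2 kcal/mol.

Does the C4-O8 distance at the transition state go along with the barrier here?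

In this pair the lower barrier in electronic energy above the separated molecules at ωB97M-V/def2-TZVP//B3LYP-D3(BJ)/def2-SVP in the gas phase goes with the longer C4-O8 distance at the transition state.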